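Which number is "the barrier" of this step: `c1(cccc(c1)OC[C@@H]1N([C@H](c2ccccc2)C(NC)=O)CCn2c1[c:4](nc2CC)[Cl:1])C(F)(F)F.CCC[NH2:7]>>n12c(CC)n[c:4](c1[C@H](COc1cccc(c1)C(F)(F)F)N([C@@H](C(NC)=O)c1ccccc1)CC2)[NH2+:7]CCC.[Cl-:1]`?

Look at the bonds that have to change: C4-N7 forms and C4-Cl1 breaks. The step is an attack of a neutral amine at a chlorine-bearing heteroaryl carbon. The substrate carries a five-membered ring with two nitrogens in it, fused to a six-membered ring. C4 is a member of the ring with two nitrogens, and it bears Cl1. N7 is the nitrogen of the propylamine, with two hydrogens on it. In the product C4 bears N7, N7 carries a formal positive charge, and Cl1 stands alone as chloride.

Three things are open. How high does the saddle point stand? Does that height depend on the kind of energy we quote? And does it depend on the zero we count from?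

Let us fix one convention: gas-phase electronic energy is meant, measured from the isolated molecules, except where stated. Both energies and geometries were computed with a neural network potential, OrbMol v2. The calculation then puts the saddle point at a barrier of 33.5 kcal/mol, in electronic energy, above the separate molecules. A single initial conformer stands behind the barrier.

Now the kind of energy. Next to bare electronic energy comes free energy, with a particular treatment of low modes. The treatment after Grimme gives each vibration an entropy between that of a harmonic oscillator and that of a free rotor, closer to the rotor the softer the vibration, while zero-point energy and enthalpy stay harmonic. Free energy (298 K, 1 atm, low modes after Grimme) in place of electronic energy raises the barrier counted from the isolated molecules by 14.5 kcal/mol. That gives a barrier of 48.0 kcal/mol, in free energy, above the separated molecules.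

Now the zero of the count. The substrate and the propylamine offer two of them, and each has its own barrier. From the complex of the two partners the electronic barrier is 10.8 kcal/mol higher than from the separate molecules. The second zero carries a barrier of 44.3 kcal/mol, in electronic energy, above the complex of both partners. Its free-energy partner is a barrier of 45.7 kcal/mol, in free energy, above the partners' complex.

Where does the step lead? This step has a reaction energy of -16.9 kcal/mol, in electronic energy, between the minima at either end, with the products still together as an ion pair (a count that starts at the reactant complex). The potential imitates ωB97M-V with def2-TZVPD. One shift fitted to DFT on steps of this kind lowered the energy of the saddle point by three tenths of a kcal/mol.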